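The question is which bonds change when the two molecules of this step react, and how far the barrier differs from one calculation to the next.

In `FC(F)(F)[C:9]#[N+:7][O-:8].CS[CH:4]=[CH2:3]>>CS[C@@H:4]1[O:8][N:7]=[C:9](C(F)(F)F)[CH2:3]1`, a trifluoromethyl group sits on C9, and C9 is triple-bonded to N7. N7 carries a formal plus charge and is bonded to O8, which carries a formal minus charge and has no other neighbour. The chain C9, N7, O8 thus has two ends, C9 and O8. In the other molecule, `[CH2:3]=[CH:4]SC`, a methylthio group sits on C4, and C4 is double-bonded to C3, the methylene end with two hydrogens. C4 itself bears one hydrogen. That double bond also has two ends, C3 and C4.

The product tells how the ends pair up. C9 is bonded to C3 there, and O8 to C4, so the carbon with the trifluoromethyl group meets the methylene end, and the oxygen meets the carbon with sulfur on it. Hence C9-C3 forms and O8-C4 forms, in the same step. C9-N7 drops to a double bond, and C3-C4 drops to a single bond. The ring of the product holds five atoms: C3, C4, O8, N7 and C9. The trifluoromethyl group stays on C9 and the methylthio group stays on C4, so C4 has four different neighbours: sulfur, oxygen, C3 and a hydrogen. C3 lies between C4 and C9 as a ring methylene. At the saddle point the reacting atoms C9, N7, O8, C4 and C3 form a ring of five atoms.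

Each number in a solvent rests on single points at the gas-phase geometries, in electronic energy at B3LYP-D3(BJ)/def2-SVP, and is set against the gas phase; the barrier is counted from the complex of the two partners; up to 0.5 kcal/mol counts as about the same. For this step the calculation finds a barrier of 9.7 kcal/mol in the gas phase. In acetonitrile the barrier moves down 0.4 (conductor-like model) and down 0.4 (SMD), in toluene down 0.3 and 0.0, in kcal/mol: all four lie within 0.5 and count as about the same as in the gas phase. By charge is meant the IAO charge. The labelled atoms, as drawn, are C9, N7 and O8 of the molecule with the trifluoromethyl group and C3 and C4 of the molecule with the methylthio group; at them C9-C3 forms, O8-C4 forms, C9-N7 drops to a double bond and C3-C4 drops to a single bond. The labelled atoms bear 0.15 e less charge, whatever its sign, at the transition state than at the reactant end of the path. In every 100 of the 7,221 steps computed alike whose labelled atoms bear over 0.10 e less charge, signs aside, at the transition state, acetonitrile in the conductor-like model lowers the barrier in 31, raises it in 32 and leaves it about the same in 37: this step belongs to the 37 with about the same barrier; in SMD acetonitrile leaves this step's barrier about the same.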